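Let us start with what the drawing shows. In `C[N-:1][N:3]([N:6]=[NH2+])[C:9](=O)O` the atom N1 carries a methyl group and a formal negative charge, and its neighbour N3 carries three things: N1 itself, the carboxylic acid carbon C9, and N6, which is drawn with a double bond to a terminal, positively charged nitrogen. In `C[N:1]([C:9](=O)O)/[N:3]=[N:6]/N` the acid group sits on N1, next to the methyl group, and the formal charges are gone.

We can read the bookkeeping straight off the two drawings. N1-C9 forms and C9-N3 breaks, so the acid group moves from one nitrogen to the adjacent one. N3-N6 rises to a double bond, and the terminal nitrogen becomes a plain amino group. At the saddle point the reacting atoms N1, N3 and C9 form a ring of three atoms.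

Now we need an energy, and with it a convention: unless something else is named, an energy here is an electronic energy at B3LYP-D3(BJ)/def2-SVP in the gas phase, and a barrier is counted from the minimum at the reactant end of the path. The saddle point and the minima on both sides were optimised at B3LYP-D3(BJ)/def2-SVP, and every other level we write up is a single point on those structures.

How high is the climb for this shift, and how much does that number move when we change the level? How much of it is the dispersion term?

At the geometry's own level we write down a 24.5 kcal/mol barrier in electronic energy above the minimum at the reactant end of the path at B3LYP-D3(BJ)/def2-SVP in the gas phase, and next to it a reaction energy in electronic energy between the minima at the two ends of the path at B3LYP-D3(BJ)/def2-SVP in the gas phase that comes to -39.6 kcal/mol.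

We begin with the same level stripped of its dispersion term, for which the calculation has a 24.3 kcal/mol barrier in electronic energy above the minimum at the reactant end of the path at B3LYP/def2-SVP//B3LYP-D3(BJ)/def2-SVP in the gas phase. On the correction itself, at B3LYP-D3(BJ)/def2-SVP, in electronic energy, the D3(BJ) dispersion term moves the barrier, counted from the minimum at the reactant end of the path, by 0.3 kcal/mol, which counts as about the same.

Next on the board comes a 24.2 kcal/mol barrier in electronic energy above the minimum at the reactant end of the path at M06-2X/def2-TZVP//B3LYP-D3(BJ)/def2-SVP in the gas phase. Against our starting value, going from B3LYP-D3(BJ)/def2-SVP to M06-2X/def2-TZVP//B3LYP-D3(BJ)/def2-SVP, in electronic energy in the gas phase, moves the barrier, counted from the minimum at the reactant end of the path, by 0.3 kcal/mol, which counts as about the same. The same single points yield a reaction energy in electronic energy between the minima at the two ends of the path at M06-2X/def2-TZVP//B3LYP-D3(BJ)/def2-SVP in the gas phase that comes to -41.6 kcal/mol.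

The remaining level supplies a 25.9 kcal/mol barrier in electronic energy above the minimum at the reactant end of the path at ωB97M-V/def2-TZVP//B3LYP-D3(BJ)/def2-SVP in the gas phase, along with a reaction energy in electronic energy between the minima at the two ends of the path at ωB97M-V/def2-TZVP//B3LYP-D3(BJ)/def2-SVP in the gas phase that comes to -40.1 kcal/mol. For the comparison we note that going from B3LYP-D3(BJ)/def2-SVP to ωB97M-V/def2-TZVP//B3LYP-D3(BJ)/def2-SVP, in electronic energy in the gas phase, raises the barrier, counted from the minimum at the reactant end of the path, by 1.4 kcal/mol.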